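The forecaster saw the drawn structures, the bonds that change, the level and the medium, and it saw no number of the calculation. The step as drawn is `Fc1cc(c(cc1)[C@@H]1C(=C(NC(=N1)c1nccs1)C)[C@@](OCC(F)(F)F)([O-:1])[NH+:4]1CCCC1)Cl.c1cc[nH:7][c:8](c1)=[O:5]>>N1C(C)=C([C@](OCC(F)(F)F)([N:4]2CCCC2)[OH:1])[C@@H](c2ccc(F)cc2Cl)N=C1c1nccs1.[c:8]1([OH:5])cccc[n:7]1`. In the substrate, N4 bears H4 and a positive charge, and O1 bears a negative charge, with both atoms on the same carbon. In the pyridone, N7 bears H7 and C8 bears O5 as a carbonyl oxygen. Two bonds form, O1-H7 and H4-O5, and two break, N4-H4 and N7-H7. The change drawn is a proton relay through 2-pyridone which converts a zwitterionic tetrahedral adduct into the neutral form.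

The forecaster reasoned that the separated charges would be poorly stabilised in the gas phase. It expected their collapse to release a great deal of energy. It thought this release would outweigh the small cost of forming the hydroxypyridine. The forecaster judged O1 to be strongly basic. It reasoned that the two partners should be held in a cyclic arrangement with both transfers well prepared. The forecaster concluded that a strongly downhill step should have an early, low barrier. It expected zero-point loss in the two moving protons to lower that barrier further, and it assumed that the entropy change would be small.

For the saddle point, the forecaster expected O1 to take H7 first, and it reasoned that this would make O5 basic enough to pull on H4. It pictured H4 as the proton in flight, roughly shared between N4 and O5. The forecaster reasoned that an exergonic step should place the saddle point slightly on the ammonium side. It expected N4-H4 to be only moderately stretched, and it expected H4-O5 to be long.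

Now to the calculation. The source of the geometries and energies is OrbMol v2 (a neural network potential). Barriers start from the starting minimum, as gas-phase free energy (298 K and 1 atm, low modes treated after Grimme); at the start of the path the molecules lie together as a single complex.

This step has a 2.8 kcal/mol barrier. The blind guess of 3.5 kcal/mol for the barrier proved 0.7 kcal/mol too high. Next comes a reaction energy that comes to 0.0 kcal/mol from start to end of the path, with the products still together as one complex. At this level, and measured from complex to complex, the guess of a strongly downhill step did not hold. The barrier is counted from one arrangement and conformer of the partners, and a lower one may exist.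

The geometry is the other half of the question. The Wiberg bond orders were taken from GFN2-xTB. The proton bonds of the substrate and the pyridone appear as N4-H4 measuring 1.04 Å at the path's start and N7-H7 measuring 1.05 Å in the path's first minimum. The new bonds appear as O1-H7 measuring 0.99 Å at the path's end and H4-O5 measuring 1.00 Å at the path's product end.

Around H7, the saddle point has O1-H7 at 1.13 Å at the saddle point and N7-H7 measuring 1.38 Å at the transition state. The same proton carries a bond order of 0.54 for O1-H7 and a bond order of 0.33 for N7-H7. The carbonyl bond of the pyridone shows a bond order of 1.37 for O5-C8. Around H4, the saddle point carries a bond order of 0.67 for N4-H4 and a bond order of 0.21 for H4-O5.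

Now the ammonium side. The optimised structure has N4-H4 measuring 1.11 Å at the saddle point. The guess of 1.22 Å for N4-H4 ended up 0.11 Å too long. On the pyridone side, the same structure has H4-O5 measuring 1.46 Å in the transition state. The guess of 1.33 Å for H4-O5 ended up 0.13 Å too short. The potential approximates ωB97M-V in def2-TZVPD. A correction fitted to DFT on related steps lowered the energy of the saddle point by three tenths of a kcal/mol.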